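The cyclopropyl member, `CC[C@@:1]1(C2CC2)[CH2:2][C:7](=O)[O:6]1>>CC[C:1](C1CC1)=[CH2:2].O=[C:7]=[O:6]`, and the 3,5-difluorophenyl member, `CC[C@@:1]1(c2cc(F)cc(F)c2)[CH2:2][C:7](=O)[O:6]1>>CC[C:1](c1cc(F)cc(F)c1)=[CH2:2].O=[C:7]=[O:6]`, are the case at issue. Each of the two reactions drawn here, read from left to right, is a loss of carbon dioxide from a beta-lactone ([2+2] cycloreversion to an alkene).

Common to both members is a four-membered ring of three carbon atoms and one oxygen atom. Around this ring, C1 is bonded to C2 and O6, and C7 is bonded to C2 and O6. C2 is a methylene carbon. C7 is the carbonyl carbon of the lactone and carries an exocyclic oxygen atom by a double bond. C1 is a quaternary carbon, drawn as a stereocentre, and bears an ethyl group in both members. In both reactions the same two ring bonds break, C2-C7 and C1-O6, and no bond forms between atoms that are apart in the reactant. The other two ring bonds stay: C2-C1 rises to a double bond and O6-C7 rises to a double bond.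

The one group that is changed stands directly on C1, an atom that loses its bond to O6. In the cyclopropyl member that group is a three-membered carbon ring; in the 3,5-difluorophenyl member it is a phenyl ring with a fluorine atom on each of the two meta carbons. Each is attached through one ring carbon.

Each reaction gives two products. One is carbon dioxide, made up of C7, O6 and the exocyclic oxygen atom. The other is an alkene with a terminal methylene at C2 and, on C1, the ethyl group and the changed group.

The barriers are given in electronic energy, all of them at B3LYP-D3(BJ)/def2-SVP; the geometries come from the gas phase for both media; no lower barrier is named where the two lie within 1.0 kcal/mol; the zero of both barriers is the reactant at its lowest located minimum. In the gas phase, the cyclopropyl member has a barrier of 31.4 kcal/mol and the 3,5-difluorophenyl member one of 34.0 kcal/mol; the gap is 2.6 kcal/mol, and the lower barrier is the cyclopropyl member's. The barriers in a conductor-like polarizable continuum model of toluene are 27.4 kcal/mol for the cyclopropyl member and 31.1 kcal/mol for the 3,5-difluorophenyl member: the two lie 3.7 kcal/mol apart, and the cyclopropyl member has the lower barrier. Set against the gas phase, the conductor-like model of toluene moves the cyclopropyl member's barrier by -4.0 kcal/mol and the 3,5-difluorophenyl member's by -2.9 kcal/mol; the 3,5-difluorophenyl member's barrier less the cyclopropyl member's makes a gap of +2.6 kcal/mol before the change and of +3.7 kcal/mol after, a move of 1.1 kcal/mol. Among 196 counted pairs that 106 reactions of the class form, a single barrier moves by a median of 2.2 kcal/mol, the gap of a pair by a median of 0.8 kcal/mol, signs left aside; eight of ten gaps stay within 1.6 kcal/mol; the order that is called in the gas phase, in 151 pairs, stands in the conductor-like model of toluene in 145, is turned round in none and is too close to call in 6; this pair is among those counted. For a further pair of this class, the gap in the gas phase carries over to the conductor-like model of toluene as it is, within 1.6 kcal/mol in eight cases of ten; the barriers themselves move at least twice as far: 2.2 kcal/mol in the median against 0.8 kcal/mol; the 1.6 kcal/mol comes from the spread of the gaps' moves and says nothing of the error of the continuum model. The gap of this pair moves by 1.1 kcal/mol, which lies within the 1.6 kcal/mol that covers eight cases of ten; and the order stands: the lower barrier is the cyclopropyl member's in the gas phase and in the conductor-like model of toluene.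

How often such an estimate holds was counted on some computed cases of the class; for further cases it may hold less often.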